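A: The problem as set: for `[H]/N=C(\O)C[N:4](C)[CH2:5][NH2:7]>>[NH2+:7]=[CH-:5].[H]/N=C(\O)C[NH:4]C`, how high is the barrier above the reactant, and how long are N4-H5, C5-H5 and C5-N4 at the transition state? The convention for the answer comes next.

The energies are electronic energies at B3LYP-D3/TZVP in the gas phase, each side as the set optimised it, each molecule on its own: the energies and the saddle point come from the RGD1 data set, which assigned the saddle point to this reaction with a trained classifier and reports no path followed from it at a DFT level. Ours are the bond orders (Wiberg, IAO basis) and the IAO charges, at B3LYP-D3(BJ)/def2-SVP on the set's geometries.

B: What do the drawn structures say?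

A: In the reactant C5 is a methylene carbon between N4 and the amino nitrogen N7, and it bears H5. In the products the former H5 sits on N4, and C5 keeps only N7 and one hydrogen. N4-H5 forms, while C5-H5 and C5-N4 break. The reacting atoms N4, C5 and H5 form a ring of three atoms at the transition state.

B: And what would one expect without numbers?

A: The forecaster reasoned that the small ring would be costly and that the carbene product would lie high in energy. It reasoned that N7 would make the carbene a poor electrophile, so that the back reaction should have a barrier of its own on top of the reaction energy. For the geometry the forecaster expected a late saddle point, with H5 largely handed to N4 and stretched away from C5.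

B: Then the energies.

A: The calculation finds a barrier of 65.9 kcal/mol above the reactant. On that height: the blind forecast of 84.0 kcal/mol for the barrier was 18.1 kcal/mol too high.

B: How does the product side stand?

A: The two products come with a reaction energy that comes to 50.6 kcal/mol. For the way back there is a reverse barrier of 15.2 kcal/mol above the separate products.

B: Where is H5 in the three-atom ring?

A: The optimised saddle point has N4-H5 at 1.40 Å and C5-H5 at 1.20 Å and C5-N4 at 2.36 Å at the transition state. The forecast of 1.20 Å for N4-H5 was 0.20 Å too short. For the bond to carbon, the forecast of 1.45 Å for C5-H5 was 0.25 Å too long.

B: How far have the bonds changed there?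

A: In bond order, C5-N4 stands at 53% of its change in bond order, and the three forming and breaking bonds have made 39% of their change in bond order on average. As a whole, the saddle point is early.

Answer: a barrier of 65.9 kcal/mol above the reactant at B3LYP-D3/TZVP; N4-H5 at 1.40 Å and C5-H5 at 1.20 Å and C5-N4 at 2.36 Å at the transition state.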